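`CO[C:9]1=[C:4]([Si](C)(C)C)[CH2:2][S:7](=O)(=O)[CH2:1]1`

Start with what hangs on the ring as drawn. A methoxy group sits on C9 and a trimethylsilyl group sits on C4, and those two carbons share the ring's only carbon-carbon double bond. C1 is a methylene carbon joined to C9, C2 is a methylene carbon joined to C4, and both are bonded to the sulfur S7, which carries two oxygens. The ring has five atoms: C9, C4, C2, S7 and C1. So neither substituent stands on a carbon bonded to sulfur; each stands one atom along from it, and the two methylene carbons carry only hydrogens besides their ring bonds. The ring is lopsided as well: C1 lies on the methoxy side and C2 on the silyl side, so the two carbon-sulfur bonds are different bonds.

The step as drawn is `CO[C:9]1=[C:4]([Si](C)(C)C)[CH2:2][S:7](=O)(=O)[CH2:1]1>>CO[C:9]([C:4]([Si](C)(C)C)=[CH2:2])=[CH2:1].O=[S:7]=O`. The step drawn here, read from left to right, is a cheletropic loss of sulfur dioxide from a 3-sulfolene to a diene. Two bonds break, C2-S7 and C1-S7, and the sulfur leaves with both its oxygens. In the same step C2-C4 rises to a double bond, C9-C1 rises to a double bond and C4-C9 drops to a single bond. The methylene carbons C1 and C2 end up as the two ends of the diene, with the methoxy group and the silyl group on its inner carbons.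

The forecaster reasoned that both substituents sit on the alkene carbons and not on the carbons losing sulfur, so their effect on the barrier should be limited. It expected the forming diene to lower the barrier somewhat. The forecaster reasoned that breaking C1-S7 ahead of C2-S7 would put partial negative charge on the stretch C1, C9, C4, and that the silicon on C4 should stabilise it. Breaking C2-S7 ahead of C1-S7 would instead load charge onto C9 and its methoxy group, which the forecaster judged unfavourable. The forecaster concluded that C1-S7 should lengthen first, and that C2-S7 should follow within the same stage. It judged the electronic energy change of the whole step to be small, so the transition state should lie central, with both carbon-sulfur bonds stretched and the diene partly formed. The forecaster expected the path to run as a single stage.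

Now follow the path from the reactant end. The things to watch are the two carbon-sulfur bonds. Barriers are counted from the minimum at the reactant end of the path; unless something else is named they are given in electronic energy, in the gas phase, at B3LYP-D3(BJ)/def2-SVP. The bond orders are of Wiberg's kind, in the IAO basis and the charges are IAO charges. Take a stop on the climb and look at both of these bonds there: 26% into the stretch of the path in which the bonds change, the electronic energy at B3LYP-D3(BJ)/def2-SVP in the gas phase stands at 11.7 kcal/mol above the minimum at the reactant end of the path; C2-S7 is 2.10 Å long (bond order 0.56), C1-S7 is 1.94 Å long (0.65).

Where on this stretch does the top of the climb come? The transition state lies at 50% of the stretch of the path in which the bonds change. The blind forecast that the transition state would be central holds: judged by how far the bond changes have come, the transition state is central.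

And how high is that top? The calculation gives the step a barrier in electronic energy above the minimum at the reactant end of the path at B3LYP-D3(BJ)/def2-SVP in the gas phase that comes to 16.4 kcal/mol. Beside it stands a barrier in electronic energy above the minimum at the reactant end of the path at ωB97M-V/def2-TZVP//B3LYP-D3(BJ)/def2-SVP in the gas phase that comes to 30.6 kcal/mol. For the height, the blind forecast of 33.0 kcal/mol for the barrier in electronic energy above the minimum at the reactant end of the path at B3LYP-D3(BJ)/def2-SVP in the gas phase came out 16.6 kcal/mol too high.

Do the two carbon-sulfur bonds go together or one after the other? C2-S7 is half changed at 44% of the stretch of the path in which the bonds change. C1-S7 is half changed at 57% of that stretch. The sequence of these two bonds: the blind forecast that C1-S7 would change before C2-S7 along the path has the numbers leaning against it: they put C2-S7 ahead, though not by enough on every measure for a firm call.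

Does the path pause anywhere on the way over? As for the shape of the path, the forecast that the path would run in one stage holds: the path has a single stage.

Next, near the close of the stretch, look at the same two bonds again: 98% into the stretch of the path in which the bonds change, the electronic energy at B3LYP-D3(BJ)/def2-SVP in the gas phase stands at 5.1 kcal/mol above the minimum at the reactant end of the path; C2-S7 is 2.86 Å long (bond order 0.05), C1-S7 is 2.59 Å long (0.14). The point at 98% of that stretch is not the path's end: its energy stands 8.3 kcal/mol above the minimum at the product end of the path. The whole step has a reaction energy in electronic energy between the minima at the two ends of the path at B3LYP-D3(BJ)/def2-SVP in the gas phase that comes to -3.2 kcal/mol. With the geometries unchanged, a better level, ωB97M-V/def2-TZVP, gives this step a reaction energy of +11.6 kcal/mol. In electronic energy the step is therefore uphill, not downhill.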